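This discussion takes up two computed reactions, first `[H]/N=[C:7](\C#N)[C:6](=[O:1])[N:12](C)O>>[O+:1]#[C-:6].[H]/N=[C:7](\C#N)[N:12](C)O` and second `C1C[CH2:8][C@@H:13]2[C@H]1[C@@H:14]2[CH3:9]>>C1C[CH:8]=[CH:13][C@H]1[CH:14]=[CH2:9].[H][H]`. Between the amide that sheds carbon monoxide and the bicyclic hydrocarbon that sheds dihydrogen, how close do the two barriers lie, in electronic energy and again in free energy?

The molecule of the first reaction is an acyclic compound with four carbon atoms. Its centre is C7, which carries three partners: an imine nitrogen bearing one hydrogen, a cyano group and the carbonyl carbon C6. C6 holds a double bond to O1 and a single bond to N12, and the unit from O1 through N12 is an amide. N12 bears a methyl group and a hydroxyl group beside its link to C6, so the amide nitrogen has no hydrogen of its own. The right-hand side of the first reaction holds two molecules. One of them is carbon monoxide, drawn with a triple bond between C6 and O1 and with a formal minus on C6 and a formal plus on O1. The other retains every remaining group of the reactant: the imine nitrogen and the cyano group stay on C7, and the methyl and hydroxyl groups stay on N12.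

Reading the labels across the arrow gives the changes. C6-C7 breaks, and N12-C6 breaks, which releases the carbonyl carbon from both of its neighbours. N12-C7 forms, joining the two atoms that flanked C6 at the start. C6-O1 rises to a triple bond in the drawn carbon monoxide. All of these changes belong to one reaction step. C7 therefore still has three partners, with N12 in the place of C6, and N12 likewise still has three, with C7 in the place of C6. What is new at the end is a direct link between a carbon and a nitrogen that were once separated by the carbonyl unit, and C7 now stands between two nitrogens. The organic product counts three carbons where the reactant counted four. Five bonds to hydrogen stand in the reactant: three in the methyl group, one on the imine nitrogen and one on the hydroxyl oxygen. All five are still there in the organic product. At the saddle point of the first reaction, three of the four named atoms form a ring, and a bond that changes lies outside it.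

The molecule of the second reaction is a hydrocarbon with seven carbons and two rings that share one bond. A five-membered ring holds C8, C13, a ring-fusion carbon without a label and two unlabelled methylene carbons. A three-membered ring holds C13, the same unlabelled carbon and C14. C14 bears a methyl group, whose carbon is C9, and C8 is a methylene carbon next to the ring fusion at C13. Three stereocentres are drawn in the reactant, at C13, C14 and the unlabelled fusion carbon. The molecule holds twelve bonds to hydrogen and no multiple bond. The right-hand side again holds two molecules: dihydrogen, with H9 and H8 bonded to each other, and a cyclopentene that carries a vinyl group.

C9-H9 breaks at the methyl group, and C8-H8 breaks at the methylene carbon. C14-C13 breaks, which opens the three-membered ring and leaves the five-membered ring whole. H9-H8 forms, and it is the one new bond of the step. C8-C13 rises to a double bond inside the five-membered ring, and C9-C14 rises to a double bond in the new vinyl group. The four carbons C8, C13, C14 and C9 make a chain in the reactant, with the two departing hydrogens on its two ends and the breaking carbon-carbon bond in its middle. The reacting atoms form a ring of six atoms at the saddle point of the second reaction. The unlabelled fusion carbon keeps its place in the ring and now carries the vinyl group, and it is the one stereocentre drawn in the product. Ten bonds to hydrogen are left in the cyclopentene.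

Side by side, the two drawings share their outline: one molecule goes in, and two come out, one of them a diatomic molecule. In much else they part. The first reaction concerns a compound of carbon, nitrogen, oxygen and hydrogen with cyano, imine and carbonyl groups, while the second reaction has carbon and hydrogen alone and starts from two rings. In the first reaction a carbon atom leaves with its oxygen and two heavy atoms end up newly joined; in the second reaction all seven carbons stay in one molecule and the new bond joins two hydrogens. The first reaction breaks two bonds and forms one, and the second breaks three and forms one. Bonds to hydrogen are among the changing bonds of the second reaction.

Read off the labels, one or more of the bonds that form or break in the second reaction end at a hydrogen atom, in the first reaction none does; both start from one molecule and end as more than one; the two are paired because their electronic barriers lie within 5.0 kcal/mol, their heavy atoms within three, they share no molecule and are not of one class. Each barrier is counted from the minimum at the reactant end of the path; all stand at ωB97M-V/def2-TZVP on geometries from B3LYP-D3(BJ)/def2-SVP in the gas phase. Zero-point and thermal terms come from a frequency calculation at B3LYP-D3(BJ)/def2-SVP, at 298.15 K. The barrier of the first reaction, kind by kind, in kcal/mol: 71.1 (electronic energy), 67.9 (with zero-point energy), 67.8 (enthalpy), 68.6 (free energy, harmonic, 1 atm), 68.2 (free energy, low modes after Grimme, 1 M). From electronic energy to free energy, the second reaction's barrier in kcal/mol reads 72.0 (electronic energy), 66.6 (zero-point energy added), 66.1 (enthalpy), 67.5 (free energy, harmonic, 1 atm), 67.2 (free energy, low modes after Grimme, 1 M). Moving the standard state from 1 atm to 1 M leaves both free-energy barriers as they are: in each reaction one species goes in and one saddle point comes out. The low modes' treatment after Grimme moves the first reaction's barrier by about -0.5 and the second's by about -0.4 kcal/mol in the last step, apart from the standard state. The two barriers lie within 1.0 kcal/mol of each other at both ends of the series, in electronic energy and in free energy (low modes after Grimme, 1 M). Step by step, the first reaction's barrier less the second's changes by +2.2 with zero-point energy, by +0.4 on the way to enthalpy, by -0.6 on the way to free energy and by -0.1 kcal/mol in the last step: together +1.9 kcal/mol, from -0.9 kcal/mol in electronic energy to +1.0 kcal/mol in free energy (low modes after Grimme, 1 M); a plus raises the first reaction's barrier against the second's. Of the four steps zero-point energy moves the gap most; that step leads in 81 of every 100 pairs of this kind (a hydrogen at the changing bonds in one reaction alone; both from one molecule to more than one) drawn as this one is, computed alike, in which one step leads at all; what zero-point energy gives, the step to free energy takes back in part. Zero-point energy shifts the second reaction's barrier by -5.4 and the first reaction's by -3.2 kcal/mol; 2.2 kcal/mol lies between the two steps, and the lower one is the second reaction's.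

C9-H9 sits in the methyl group that hangs from C14 of the three-membered ring in the second reaction as drawn. Across the amide and the bicyclic hydrocarbon, above 2,500 cm-1 the first reaction has five modes in the reactant and five at the saddle point, the second twelve and ten; in both the first count equals the number of bonds to hydrogen atoms; in the second reaction two bonds to hydrogen break, C9-H9 and C8-H8, and two such modes are missing at the saddle point; in the first reaction none breaks and none is missing. Sorted into the bonds to hydrogen and everything else, of the two zero-point steps the modes above 2,500 cm-1 give -0.3 in the first reaction and -8.4 kcal/mol in the second, 8.1 kcal/mol apart, the lower in the second reaction; all other modes together give -2.9 in the first and +3.0 kcal/mol in the second. For this pair, one losing carbon monoxide and one losing dihydrogen, as in 82 of 100 pairs of this kind, the reaction with a hydrogen among the atoms whose bonds form or break has the lower zero-point step; this share is counted over all pairs of the kind, and asks only which zero-point step is the lower. The modes above 2,500 cm-1 are the stretches of the bonds to hydrogen; in the second reaction the two bonds to hydrogen that break have no such stretch at the saddle point, and these stretches' zero-point energy comes off the barrier; the modes above 2,500 cm-1 put 8.1 kcal/mol between the two zero-point steps, and all other modes together take back 5.9 kcal/mol of it.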